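What actually happens, bond by bond, when this diazo compound meets this alkene?

Good question, and the drawing answers part of it, so let us read that before any number: `CC(=O)[CH:8]=[N+:5]=[N-:1].CCC/[CH:2]=[CH:9]/C>>CCC[C@@H:2]1[N:1]=[N:5][C@@H:8](C(C)=O)[C@H:9]1C`. On the left, C8 carries one hydrogen and an acetyl group. C8 is joined by a double bond to N5, and N5 by a double bond to N1. N5 has a formal positive charge and N1 a formal negative charge. In the alkene, C2 and C9 are joined by a double bond and each carries one hydrogen. C2 also bears a propyl chain, and C9 bears a methyl group.

The step drawn here, read from left to right, is a 1,3-dipolar cycloaddition of a diazo compound to an alkene.

Now compare the two sides of the arrow. Two bonds form: C8-C9 and N1-C2. C8-N5 drops to a single bond, and C9-C2 drops to a single bond. Walk around the drawn product and you meet C2, N1, N5, C8 and C9, and then C2 again, so a ring closes. That ring has five atoms. The acetyl group remains on C8, the methyl group on C9 and the propyl chain on C2. The formal charges on N5 and N1 are gone from the drawing.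

The drawing stops there, and the calculation takes over. A word on the numbers: unless the sentence names something else, read every energy as electronic energy at B3LYP-D3(BJ)/def2-SVP in the gas phase and every barrier as measured from the complex of the two partners. Likewise, bond orders are Wiberg bond orders in the IAO basis and charges are IAO charges.

Look at the pairs of atoms that will bond, C8 with C9 and N1 with C2: 2% into the stretch of the path in which the bonds change, the electronic energy at B3LYP-D3(BJ)/def2-SVP in the gas phase stands at 12.2 kcal/mol above the complex of the two partners; C8-C9 is 2.69 Å long (bond order 0.05), N1-C2 is 2.54 Å long (0.06).

Where does the transition state lie? The transition state is reached at 42% of the stretch of the path in which the bonds change.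

How high is it? The calculation gives a 23.0 kcal/mol barrier at B3LYP-D3(BJ)/def2-SVP in the gas phase, in electronic energy, above the complex of the two partners. Right beside it stands a 25.7 kcal/mol barrier at ωB97M-V/def2-TZVP//B3LYP-D3(BJ)/def2-SVP in the gas phase, in electronic energy, above the complex of the two partners.

How far have the forming bonds come at that saddle point? Early or late is judged here by the bond orders: on average the two forming bonds have come 36% of their way at the transition state (early under 40%, late over 60%), which makes it early; the place on the way, in per cent of the stretch, is a second measure.

Which of the two new bonds has come further there? At the transition state, N1-C2 and C8-C9 are about equally far along.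

And over the whole stretch, do the bonds change together or one after the other? Along the path N1-C2 and C8-C9 change together. For C8-C9, the calculation places the midpoint like this: C8-C9 is half changed at 51% of the stretch of the path in which the bonds change. The partner bond is N1-C2: N1-C2 is half changed at 51% of that stretch. The path runs in one stage.

Turn once more to C8-C9 and N1-C2: 96% into the stretch of the path in which the bonds change, the electronic energy at B3LYP-D3(BJ)/def2-SVP in the gas phase stands at 8.8 kcal/mol below the complex of the two partners; C8-C9 is 1.66 Å long (bond order 0.91), N1-C2 is 1.65 Å long (0.89).

The point at 96% of that stretch is not the path's end: its energy stands 9.6 kcal/mol above the minimum at the product end of the path. The step as a whole has a -18.4 kcal/mol reaction energy at B3LYP-D3(BJ)/def2-SVP in the gas phase, in electronic energy, between the minima at the two ends of the path. This step's reaction energy is better taken from ωB97M-V/def2-TZVP, which on the same geometries gives -26.7 kcal/mol.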